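`C[N:4]([C:7](C(F)F)=[O:9])[SiH:3](C)C`

The two reactions differ in one group, the group on C7: a difluoromethyl group in `C[N:4]([C:7](=[O:9])C(F)F)[SiH:3](C)C` and a 2-chlorophenyl group in `C[N:4]([C:7](=[O:9])c1ccccc1Cl)[SiH:3](C)C`. In both amides N4 carries a methyl group and a dimethylsilyl group, and C7 is bonded to N4 and to the carbonyl oxygen O9. In both reactions the silyl group passes from N4 to O9. Si3-O9 forms, Si3-N4 breaks, C7-O9 drops to a single bond, and N4-C7 rises to a double bond. C7 neither gains nor loses a bond as drawn, but its bonds to N4 and O9 change order. The varied group therefore stands directly on a reacting atom, next to N4 and O9, while Si3 is bonded to neither C7 nor the group.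

Three questions are open. Does the exchange of this group alter the barrier of the shift, and in which direction? Does it alter the transition state at silicon? Does it alter the energy at the end of the step?

Throughout, energies are given in electronic energy at ωB97M-V/def2-TZVP//B3LYP-D3(BJ)/def2-SVP in the gas phase, unless something else is named, and a barrier is counted from the reactant at its lowest located minimum. From the difluoromethyl member to the 2-chlorophenyl member the barrier in electronic energy above the reactant at its lowest located minimum at ωB97M-V/def2-TZVP//B3LYP-D3(BJ)/def2-SVP in the gas phase goes down by 2.5 kcal/mol, from 16.4 kcal/mol to 13.9 kcal/mol.

The saddle point of each member comes next. The group stands on C7, and the two bonds at silicon link Si3 to the two atoms bonded to C7. For the progress of these bonds, the bond orders are of Wiberg's kind, in the IAO basis, at B3LYP-D3(BJ)/def2-SVP. How far has Si3-O9 come in each member, how far has Si3-N4 gone, and how evenly do the two change? The two members are about the same in the mean share of their change in bond order that the two forming and breaking bonds have made, the share of its change in bond order that Si3-O9 has made, the share of its change in bond order that Si3-N4 has made and the synchronicity, all at the transition state. Where does the saddle point stand on the path between the amide and the product? In the calculation, the transition state is central in both members.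

The step ends at `C/[N:4]=[C:7](/[O:9][SiH:3](C)C)C(F)F` and `C/[N:4]=[C:7](/[O:9][SiH:3](C)C)c1ccccc1Cl`, each with the silyl group on O9 and a double bond between N4 and C7. How do the two ends compare with their reactants? The reaction energy in electronic energy between the separate, relaxed molecules of the two sides at ωB97M-V/def2-TZVP//B3LYP-D3(BJ)/def2-SVP in the gas phase for the difluoromethyl member, 2.7 kcal/mol, and that for the 2-chlorophenyl member, 2.0 kcal/mol, are about the same.

A second pair of barriers comes from the geometry calculations themselves: the barrier in electronic energy above the reactant at its lowest located minimum at B3LYP-D3(BJ)/def2-SVP in the gas phase for the 2-chlorophenyl member, 16.0 kcal/mol, is lower than that for the difluoromethyl member, 18.4 kcal/mol.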